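Let me go atom by atom. The step as drawn is `c1ccc([N-:6][N+:2]#[CH:5])cc1.COC[C:3]#[N:7]>>COC[c:3]1[n:6](-c2ccccc2)[n:2][cH:5][n:7]1`. I take the left partner. N6 carries the negative charge and a phenyl group. N6 is bonded to N2. N2 carries the positive charge and has a triple bond to C5. C5 bears one hydrogen and nothing else. That settles the left partner. I take the right partner. C3 carries a methoxymethyl group and has a triple bond to N7. N7 has no group on it. That settles the right partner.

As drawn, from left to right, this step is a 1,3-dipolar cycloaddition of a nitrile imine to a nitrile.

Now the product side. I find a ring of five atoms. I walk round it: C3, N6, N2, C5, N7, and back to C3. The phenyl group stays on N6. The methoxymethyl group stays on C3. The hydrogen stays on C5. N2 stays bonded to N6 and to C5. C3 and N7 stay bonded to each other. So two bonds form: C5-N7 and N6-C3. Each new bond joins an atom of the left partner to an atom of the right partner. C5 meets N7. N6, with its phenyl group, meets C3, with its methoxymethyl group. Both ends of N6-C3 carry a group. C5-N7 has a hydrogen on one end and no group on the other.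

I fix my terms now. The level is B3LYP-D3(BJ)/def2-SVP in the gas phase and the energies are given in electronic energy, unless something else is named; a barrier is counted from the complex of the two partners. By bond order is meant the Wiberg bond order in the IAO basis.

I follow the path from the reactant end, and I keep my eye on C5-N7 and N6-C3. 1% into the stretch of the path in which the bonds change, the electronic energy at B3LYP-D3(BJ)/def2-SVP in the gas phase stands at 8.1 kcal/mol above the complex of the two partners; C5-N7 is 2.47 Å long (bond order 0.08), N6-C3 is 2.56 Å long (0.06).

How high is the barrier? The calculation gives an 11.9 kcal/mol barrier in electronic energy above the complex of the two partners at B3LYP-D3(BJ)/def2-SVP in the gas phase. Beside it stands a 14.0 kcal/mol barrier in electronic energy above the complex of the two partners at ωB97M-V/def2-TZVP//B3LYP-D3(BJ)/def2-SVP in the gas phase.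

Where does the transition state lie? The transition state comes at 25% of the stretch of the path in which the bonds change. And how far have the bond changes come there? Judged by how far the bond changes have come at the transition state, 18% on average (under 40% early, over 60% late), the transition state is early; the per cent of the stretch says where it lies on the way, which is another measure. The path has a single stage.

Do C5-N7 and N6-C3 change together or one after the other? Along the path C5-N7 changes before N6-C3. Where does each of them reach the midpoint of its change? C5-N7 reaches half of its change at 43% of the stretch of the path in which the bonds change, and N6-C3 reaches half of its change at 64% of that stretch.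

Now I read C5-N7 and N6-C3 again. 97% into the stretch of the path in which the bonds change, the electronic energy at B3LYP-D3(BJ)/def2-SVP in the gas phase stands at 51.3 kcal/mol below the complex of the two partners; C5-N7 is 1.37 Å long (bond order 1.26), N6-C3 is 1.48 Å long (1.15). At 97% of that stretch the path is not yet at its end: the energy there lies 18.0 kcal/mol above the minimum at the product end of the path. For the whole step I write down a reaction energy of -69.3 kcal/mol in electronic energy between the minima at the two ends of the path at B3LYP-D3(BJ)/def2-SVP in the gas phase.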